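The first thing the forecaster pictured in `C[Si](C)(C)/[CH:8]=[CH:1]/[CH2:7][B:9](F)F>>C[Si](C)(C)[C@H:8]([CH:1]=[CH2:7])[B:9](F)F` was boron walking from one end of a three-carbon chain to the other. As drawn, from left to right, this step is a 1,3-borotropic shift of an allylboron compound.

On the left, C8 carries the trimethylsilyl group and is double-bonded to C1, while C7 joins C1 to B9, a boron atom bearing two fluorine atoms. On the right, B9 sits on C8 beside the silicon, and C1 and C7 make up a terminal vinyl group. B9-C8 forms and B9-C7 breaks; C1-C8 drops to a single bond, and C7-C1 rises to a double bond.

The forecaster reasoned that the move would be concerted and pericyclic. The forecaster pictured a roughly symmetric transition state with boron bridging C7 and C8. To the forecaster the groups on boron mattered most. The two fluorine atoms were expected to donate lone-pair density into the empty orbital on boron. That same orbital would have to accept density from the allyl pi system in the bridged geometry. The forecaster concluded that boron would be a poorer electrophile and that the barrier should go up. The trimethylsilyl group was expected to play a secondary part. The forecaster argued that silicon would lose its place on an alkene and end up on a saturated carbon next to boron. That loss should nudge the transition state slightly toward the product side. The forecaster judged that the bond to C8 would be a little shorter than the bond to C7 and that both would be stretched partial bonds. The forecaster concluded that the transition state would be essentially central.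

Along the calculated path, the path runs in one stage, and its saddle point has a single imaginary frequency of 476i cm-1. B9-C8 makes up 47% of the stretching of the two forming and breaking bonds in the imaginary mode, and B9-C7 makes up 53% of the stretching of the two forming and breaking bonds in the imaginary mode.

The energy comes next. Energies are given in electronic energy at ωB97M-V/def2-TZVP//B3LYP-D3(BJ)/def2-SVP in the gas phase, unless something else is named, and a barrier is counted from the reactant at its lowest located minimum. Comparing the two end molecules, the calculation gives a reaction energy of -3.7 kcal/mol in electronic energy between the separate, relaxed molecules of the two sides at ωB97M-V/def2-TZVP//B3LYP-D3(BJ)/def2-SVP in the gas phase. For the climb itself it puts a barrier in electronic energy above the reactant at its lowest located minimum at ωB97M-V/def2-TZVP//B3LYP-D3(BJ)/def2-SVP in the gas phase that comes to 28.7 kcal/mol. The blind forecast of 30.0 kcal/mol for the barrier in electronic energy above the reactant at its lowest located minimum at ωB97M-V/def2-TZVP//B3LYP-D3(BJ)/def2-SVP in the gas phase came out 1.3 kcal/mol too high, which counts as a hit.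

Now the lengths, starting with the boron-carbon bond that has to break. The path opens with B9-C7 measuring 1.57 Å at the reactant end of the path, and the saddle point has B9-C7 measuring 1.84 Å at the transition state. The forecast of 2.15 Å for B9-C7 came out 0.31 Å too long. On the other side of the chain, the saddle point has B9-C8 measuring 1.82 Å, and the path closes with B9-C8 measuring 1.55 Å at the product end of the path. The blind forecast of 2.05 Å for B9-C8 at the transition state came out 0.23 Å too long. B9-C8 at the transition state, 1.82 Å, and B9-C7, 1.84 Å, are about the same.

How far have the bonds come at that point? Charges are IAO charges and bond orders are Wiberg bond orders in the IAO basis, at B3LYP-D3(BJ)/def2-SVP. The two boron-carbon contacts carry a bond order of 0.54 for B9-C8 at the transition state and a bond order of 0.53 for B9-C7. The carbon chain shows a bond order of 1.30 for C7-C1 and a bond order of 1.27 for C1-C8.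

The charges on the atoms at the ends of these bonds can be read the same way. The boron atom goes from a charge of 0.74 e on B9 at the reactant end of the path to a charge of 0.66 e on B9 at the transition state. The methylene end goes from a charge of -0.44 e on C7 at the reactant end of the path to a charge of -0.36 e on C7 at the transition state. The silicon-bearing carbon goes from a charge of -0.44 e on C8 at the reactant end of the path to a charge of -0.51 e on C8 at the transition state.

In terms of progress, B9-C8 stands at 52% of its change in bond order, and B9-C7 stands at 46% of its change in bond order. The two forming and breaking bonds have made 49% of their change in bond order on average, with a synchronicity of 0.94 at the transition state. The blind forecast that the transition state would be central holds: this is a central transition state.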